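`COC(=O)C[CH:3](CC(=O)OC)[S:6][S@@:8](C)=[O:2]>>COC(=O)C[C:3](CC(=O)OC)=[S:6].C[S:8][OH:2]`

`C[S@:8](=[O:2])[S:6][CH:3](c1ccncc1)c1ccncc1>>C[S:8][OH:2].c1cc([C:3](c2ccncc2)=[S:6])ccn1`

Each of the two reactions drawn here, read from left to right, is a syn elimination of a thiosulfinate over five centres, giving a thiocarbonyl compound and a sulfenic acid.

One thing separates the two starting materials: the (methoxycarbonyl)methyl member has two (methoxycarbonyl)methyl groups on C3, and the 4-pyridyl member has two 4-pyridyl groups there. The reacting atoms are the same in both. C3 is a carbon carrying one hydrogen, H3, and a sulfur, S6. S6 is bonded to a second sulfur, S8, which carries a methyl group and a doubly bonded oxygen, O2. In the (methoxycarbonyl)methyl member, each group reaches C3 through a methylene carbon, and a methyl ester group is attached to that methylene carbon. In the 4-pyridyl member, each group is a six-membered ring with one nitrogen, joined to C3 through the ring carbon opposite that nitrogen. The changed groups therefore sit directly on C3, an atom that loses a bond in the reaction. The bond changes are the same for both members: H3-O2 forms, and H3-C3 and S6-S8 break. The C3-S6 bond rises to a double bond, and the S8-O2 bond drops to a single bond. The reacting atoms C3, S6, S8, O2 and H3 form a ring of five atoms at the transition state. Each member gives a thiocarbonyl compound, with C3 double-bonded to S6 and both of its groups still in place. The second product is the same sulfenic acid for both: a methyl group on S8, S8 bonded to O2, and O2 bonded to the former H3.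

Either member's barrier starts from the reactant at its lowest located minimum; a gap is called only where it is larger than 1.0 kcal/mol; the geometries come from B3LYP-D3(BJ)/def2-SVP for both levels; every barrier below is an electronic energy in the gas phase.

The barriers at M06-2X/def2-TZVP are 24.5 kcal/mol for the (methoxycarbonyl)methyl member and 20.9 kcal/mol for the 4-pyridyl member; between the two lies a gap of 3.6 kcal/mol, the 4-pyridyl member being the lower.

At ωB97M-V/def2-TZVP one finds a barrier of 26.5 kcal/mol for the (methoxycarbonyl)methyl member and of 23.2 kcal/mol for the 4-pyridyl member; between the two lies a gap of 3.3 kcal/mol, the 4-pyridyl member being the lower.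

Set against M06-2X/def2-TZVP, ωB97M-V/def2-TZVP moves the (methoxycarbonyl)methyl member's barrier by +2.0 kcal/mol and the 4-pyridyl member's by +2.3 kcal/mol; with its sign, as the 4-pyridyl member's barrier less the (methoxycarbonyl)methyl member's, the gap reads -3.6 kcal/mol and then -3.3 kcal/mol: a move of 0.3 kcal/mol.

Across 64 counted pairs of 51 reactions in this class, the same change of level moves a barrier by 2.1 kcal/mol in the median and a pair's gap by 0.2 kcal/mol, sizes without sign; eight of ten gaps move by 0.3 kcal/mol or less; among the 35 pairs with a called gap at M06-2X/def2-TZVP the order is the same at ωB97M-V/def2-TZVP for 33, the other way round for none and too close to call for 2; this pair is among those counted.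

Turning to a further pair of the class, the gap at ωB97M-V/def2-TZVP is usually found within 0.3 kcal/mol of the gap at M06-2X/def2-TZVP; a barrier by itself moves by 2.1 kcal/mol in the median, at least twice as far as a gap (0.2 kcal/mol); these numbers are on the change of level alone, not on how true either level is.

Here the gap moves by 0.3 kcal/mol and so lies within the 0.3 kcal/mol that eight of ten keep; and the order stands: the lower barrier is the 4-pyridyl member's at M06-2X/def2-TZVP and at ωB97M-V/def2-TZVP.

How often such an estimate holds was counted on some computed cases of the class; for further cases it may hold less often.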